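The reaction `COc1ccc([C:6]2=[CH:4][C:7](=O)[C@H:8]2C)cc1>>COc1ccc(/[C:6]([CH:4]=[C:7]=O)=[CH:8]/C)cc1` has one bond to break, C7-C8, and no bond to form. The reactant is a ketone with a four-membered ring that holds one carbon-carbon double bond. Its ring runs from C6 through C4, C7 and C8 back to C6, with the double bond between C6 and C4 and the carbonyl oxygen on C7. C6, one end of the ring double bond, bears a phenyl ring with a methoxy group para to the point of attachment. C4, the other end, bears one hydrogen and stands next to the carbonyl carbon. C8 bears one hydrogen and a methyl group, is a stereocentre as drawn, and stands between the carbonyl carbon C7 and the aryl-bearing C6. Breaking C7-C8 opens the ring and gives an open-chain ketene. C7-C4 rises to a double bond, and C7 now bears two double bonds, one to oxygen and one to C4. C6-C8 rises to a double bond, and C4-C6 drops to a single bond.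

The numbers of 40 reactions of our own computing, each, as drawn, an electrocyclic ring opening of a cyclobutenone to a vinylketene, stand together on a card (a summary in numbers, counted over reactions of one class) of this reaction's class; without exception they start from a 4-methylcyclobutenone with a group at position 3; of each the card counts the path that forms the new stereogenic double bond in the (E) form. Electronic energies throughout, at ωB97M-V/def2-TZVP//B3LYP-D3(BJ)/def2-SVP in the gas phase; barriers are measured from the minimum at the reactant end of the path. The card's barriers: median 31.4 kcal/mol; eight in ten from 28.8 kcal/mol to 32.1 kcal/mol. As an estimate for a member left out, the median of the others has a mean absolute error of 1.0 kcal/mol; for 78% of the members it lies within two kcal/mol. For this reaction the estimate, the median of the other members, is 31.4 kcal/mol. This reaction's own calculation finds a barrier of 31.4 kcal/mol. Among the card's barriers this one lies inside the span that holds eight of ten. The estimate came out exactly right, to the tenth; the card's mean error is 1.0 kcal/mol. At the saddle point, C7-C8 spans 2.09 Å to 2.14 Å over the card's middle eight tenths, is estimated at 2.11 Å and calculated at 2.12 Å.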